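Notes for later, on one saddle point and the several barriers it carries. Drawing first: `c1coc(/[CH:6]=[CH:1]/[CH:5]=[CH2:3])c1.NC(=O)[CH:9]=[CH2:2]>>NC(=O)[C@H:9]1[CH2:3][CH:5]=[CH:1][C@H:6](c2ccco2)[CH2:2]1`. C6 carries the furan ring and C3 is a methylene end, while C1 and C5 between them each carry one hydrogen. On the other partner, C9 carries the carbamoyl group and C2 is a methylene end. Across the arrow C3-C9 forms and C6-C2 forms, so a six-membered ring closes through C9, C3, C5, C1, C6 and C2. C5-C1 rises to a double bond, while C3-C5, C1-C6 and C9-C2 each drop to a single bond.

The step drawn here, read from left to right, is a Diels-Alder reaction.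

The transition state here is exo, with the carbamoyl C=O s-cis to the C9-C2 double bond, and its reacting atoms form a ring of six atoms. How high is the barrier of this step? From which point is it counted? How much does the number depend on the level used for the energy?

For what comes next, unless something else is named, barriers are counted from the separated molecules and given in electronic energy, in the gas phase, at ωB97M-V/def2-TZVP//B3LYP-D3(BJ)/def2-SVP. The calculation gives a barrier of 17.5 kcal/mol at ωB97M-V/def2-TZVP//B3LYP-D3(BJ)/def2-SVP in the gas phase, in electronic energy, above the separated molecules.

The two partners also form a complex, and that minimum at the reactant end of the path is a starting point of its own. From there the saddle point stands at a barrier of 19.9 kcal/mol at ωB97M-V/def2-TZVP//B3LYP-D3(BJ)/def2-SVP in the gas phase, in electronic energy, above the complex of the two partners.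

How far apart do the two zeros lie? Here the answer comes at the level of the geometries. Counted from the complex of the two partners the barrier in electronic energy at B3LYP-D3(BJ)/def2-SVP in the gas phase is 5.2 kcal/mol higher than counted from the separated molecules. The depth of the complex is no sharp number here: in a double-zeta basis close partners borrow each other's basis functions, and that lowers both the complex and the transition state by a few kcal/mol against the separated molecules.

Now the level of theory. What does each one give? With the saddle point and the minima on both sides kept as optimised at B3LYP-D3(BJ)/def2-SVP, the barrier in electronic energy above the separated molecules in the gas phase comes to 12.3 kcal/mol at B3LYP-D3(BJ)/def2-SVP, 22.2 kcal/mol at B3LYP/6-31G(d), 15.1 kcal/mol at M06-2X/6-311+G(d,p), 12.6 kcal/mol at PBE0-D3(BJ)/def2-TZVP and 17.5 kcal/mol at ωB97M-V/def2-TZVP.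

Each of these can also be set against the level of the geometries. Going from B3LYP-D3(BJ)/def2-SVP to B3LYP/6-31G(d)//B3LYP-D3(BJ)/def2-SVP, in electronic energy in the gas phase, raises the barrier, counted from the separated molecules, by 9.9 kcal/mol. In the same way, going from B3LYP-D3(BJ)/def2-SVP to M06-2X/6-311+G(d,p)//B3LYP-D3(BJ)/def2-SVP, in electronic energy in the gas phase, raises the barrier, counted from the separated molecules, by 2.8 kcal/mol. The third comparison is this: going from B3LYP-D3(BJ)/def2-SVP to PBE0-D3(BJ)/def2-TZVP//B3LYP-D3(BJ)/def2-SVP, in electronic energy in the gas phase, moves the barrier, counted from the separated molecules, by 0.3 kcal/mol: the two values count as about the same.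

Last, where the step leads: the six-membered ring of `NC(=O)[C@H:9]1[CH2:3][CH:5]=[CH:1][C@H:6](c2ccco2)[CH2:2]1`, with C5-C1 as its double bond. The step has a -38.7 kcal/mol reaction energy at ωB97M-V/def2-TZVP//B3LYP-D3(BJ)/def2-SVP in the gas phase, in electronic energy, between the minima at the two ends of the path. Beside it stands a -32.6 kcal/mol reaction energy at B3LYP-D3(BJ)/def2-SVP in the gas phase, in electronic energy, between the minima at the two ends of the path.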